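In `C#CC(C)(O)[C:1](C)([OH:4])[CH2:2]C` the carbon C1 carries four things: a methyl group, the hydroxyl oxygen O4 with its hydrogen H4, the methylene carbon C2 of an ethyl group, and a neighbouring carbon that itself bears a methyl group, a second hydroxyl group and the ethynyl group. The labelled step is `C#CC(C)(O)[C:1](C)([OH:4])[CH2:2]C>>C#CC(C)(O)[C:1](C)=[O:4].C[CH3:2]`.

Which bonds must change can be read off the drawing. C1-C2 breaks and O4-H4 breaks. C2-H4 forms, so the ethyl group leaves as ethane, `C[CH3:2]`. C1-O4 rises to a double bond, which leaves the ketone `C#CC(C)(O)[C:1](C)=[O:4]`. The reacting atoms C1, C2, H4 and O4 make up a ring of four atoms at the transition state.

What would one expect from the structures alone? The forecaster reasoned that a four-membered cyclic arrangement with no polar driving force should cost a very high barrier. It reasoned that the ethyl carbon would be a poor leaving fragment, since negative character on it would find no stabilisation. The forecaster expected the carbon-carbon bond to stretch first, and it thought that this stretch would make the hydroxyl hydrogen more acidic and set it up for transfer. The new bond from carbon to hydrogen was therefore expected to come afterwards. The forecaster pictured a path in two stages, a stretch that would be followed by the hop of the hydrogen. It concluded that the transition state would look like the products and so would be late.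

Now the path itself, from the reactant end onward. Two conventions are needed: energies are given in electronic energy at B3LYP-D3(BJ)/def2-SVP in the gas phase, unless something else is named, and a barrier is counted from the minimum at the reactant end of the path, and the bond orders are of Wiberg's kind, in the IAO basis.

Where do the three bonds of the ring stand close to the top of the climb? The thing to look at is the hydrogen H4 between O4 and C2, and the distance from C1 to the ethyl carbon: 26% into the stretch of the path in which the bonds change, the electronic energy at B3LYP-D3(BJ)/def2-SVP in the gas phase stands at 80.8 kcal/mol above the minimum at the reactant end of the path; C2-H4 is 1.41 Å long (bond order 0.23), O4-H4 is 1.30 Å long (0.29), C1-C2 is 1.96 Å long (0.51).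

Where does the top lie? In the calculation the transition state lies at 28% of the stretch of the path in which the bonds change. As to the position of that point, the blind forecast that the transition state would be late does not hold: judged by how far the bond changes have come, the transition state is central.

How high is it? The saddle point stands for a barrier in electronic energy above the minimum at the reactant end of the path at B3LYP-D3(BJ)/def2-SVP in the gas phase that comes to 81.2 kcal/mol. A single-point energy on the same geometry yields a barrier in electronic energy above the minimum at the reactant end of the path at ωB97M-V/def2-TZVP//B3LYP-D3(BJ)/def2-SVP in the gas phase that comes to 83.0 kcal/mol. On the height, the blind forecast of 78.0 kcal/mol for the barrier in electronic energy above the minimum at the reactant end of the path at B3LYP-D3(BJ)/def2-SVP in the gas phase was 3.2 kcal/mol too low.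

Do the bonds change one after the other? For the hydroxyl bond, O4-H4 is half changed at 22% of the stretch of the path in which the bonds change. For the two bonds at the ethyl carbon, C1-C2 is half changed at 27% of that stretch, and C2-H4 is half changed at 36% of that stretch. Turning to the sequence: the blind forecast that C1-C2 would change before C2-H4 along the path has the numbers leaning in its favour: they put C1-C2 ahead, though not by enough on every measure for a firm call. The forecast that the path would run in two stages does not hold: along the path the bonds change in one stage.

What is left to look at toward the product end is the separation of ethane from the ketone, with the former H4 now on C2: 93% into the stretch of the path in which the bonds change, the electronic energy at B3LYP-D3(BJ)/def2-SVP in the gas phase stands at 35.6 kcal/mol above the minimum at the reactant end of the path; C2-H4 is 1.06 Å long (bond order 0.84), O4-H4 is 1.90 Å long (0.00), C1-C2 is 2.46 Å long (0.04).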